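I start with the drawing. `CC[N+:6](=[CH2:3])[O-:7].COC(=O)C[C:2]#[CH:8]>>CC[N:6]1[CH2:3][C:2](CC(=O)OC)=[CH:8][O:7]1` is the ethyl member, and I read it atom by atom. On the left stands the nitrone `[CH2:3]=[N+:6]([O-:7])CC`. N6 is its central atom and carries a positive formal charge. O7 carries a negative one. C3 is a bare methylene end, doubly bonded to N6. The ethyl group sits on N6, and N6 is bonded to both C3 and O7.

The partner is `[CH:8]#[C:2]CC(=O)OC`. Its triple bond joins C2 and C8. C8 is the terminal carbon and bears a hydrogen. C2 bears a methylene that leads on to the methyl ester, so one carbon stands between C2 and the ester group.

Now what must happen. C3-C2 forms. O7-C8 forms. C3-N6 drops to a single bond. The product `CC[N:6]1[CH2:3][C:2](CC(=O)OC)=[CH:8][O:7]1` keeps N6 and O7 bonded and has a double bond between C2 and C8. At the transition state the reacting atoms form a ring of five atoms: C3, C2, C8, O7 and N6. N6 itself forms no new bond.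

All four members share this frame and this alkyne. One position varies: the group on N6. The cyclopropyl member `[CH2:3]=[N+:6]([O-:7])C1CC1` has a ring of three carbons there. The (methoxycarbonyl)methyl member `[CH2:3]=[N+:6]([O-:7])CC(=O)OC` has a methylene carrying an ester group. The phenyl member `[CH2:3]=[N+:6]([O-:7])c1ccccc1` has a benzene ring, bonded directly through one of its carbons. I sort them by the atom bonded to N6. In the ethyl, cyclopropyl and (methoxycarbonyl)methyl members that atom is a saturated carbon. In the phenyl member it is a ring carbon. The (methoxycarbonyl)methyl member alone brings a second ester group into the pair of molecules.

What should the group on N6 do to the barrier? The forecaster reasoned that the alkyne was the same throughout and that the group on N6 alone would decide the ranking. It reasoned that ethyl would not conjugate with the nitrone and would leave it unstabilised, with a high-lying occupied orbital ready to attack the alkyne. That should give the ethyl member the lowest barrier. The forecaster thought that the bent ring bonds of cyclopropyl would overlap with the nitrone. That overlap would have to be partly given up at the transition state, and the cyclopropyl member should sit a little above ethyl. The forecaster argued that the ester one carbon from N6 would pull on the dipole and lower its occupied orbital. The (methoxycarbonyl)methyl member should then stand above both alkyl cases. The forecaster expected phenyl to conjugate directly with the nitrone and stabilise it considerably. Bending such a dipole for bond formation at C3 and O7 should cost the most, and the phenyl member would have the highest barrier of the four.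

I need energies now. Unless something else is named, an energy here is an electronic energy at ωB97M-V/def2-TZVP on geometries from B3LYP-D3(BJ)/def2-SVP in the gas phase and a barrier is counted from the separated molecules. The blind forecast that the barriers would rise in the order the ethyl member, the cyclopropyl member, the (methoxycarbonyl)methyl member and the phenyl member does not hold: in rising order of the barrier in electronic energy above the separated molecules at ωB97M-V/def2-TZVP//B3LYP-D3(BJ)/def2-SVP in the gas phase: the phenyl member, 8.1 kcal/mol; the (methoxycarbonyl)methyl member, 9.6 kcal/mol; the ethyl member, 11.4 kcal/mol; the cyclopropyl member, 12.9 kcal/mol. The spread is worth a line of its own: the calculation gives a range of 4.8 kcal/mol between the lowest and the highest value of the barrier in electronic energy above the separated molecules at ωB97M-V/def2-TZVP//B3LYP-D3(BJ)/def2-SVP in the gas phase in the series. Beside it comes a range of 5.2 kcal/mol between the lowest and the highest value of the barrier in electronic energy above the separated molecules at B3LYP-D3(BJ)/def2-SVP in the gas phase in the series.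

I turn to the energy of the whole step. In rising order of the reaction energy in electronic energy between the separate, relaxed molecules of the two sides at ωB97M-V/def2-TZVP//B3LYP-D3(BJ)/def2-SVP in the gas phase: the (methoxycarbonyl)methyl member, -55.5 kcal/mol; the phenyl member, -54.2 kcal/mol; the cyclopropyl member, -52.6 kcal/mol, and the ethyl member, -52.0 kcal/mol, about the same. Does the reaction energy go along with the barrier here?

Among the four members, in four of the five pairs that differ in both, the lower barrier in electronic energy above the separated molecules at ωB97M-V/def2-TZVP//B3LYP-D3(BJ)/def2-SVP in the gas phase goes with the lower reaction energy between the separate, relaxed molecules of the two sides, in the other one with the higher; in one further pair the barrier differs though the reaction energy does not.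

Now I measure the new carbon-carbon contact at the saddle point. In rising order of the length of C3-C2 at the transition state: the cyclopropyl member, 2.14 Å; the ethyl member, 2.19 Å, and the phenyl member, 2.19 Å, about the same; the (methoxycarbonyl)methyl member, 2.23 Å. And the C3-C2 distance at the transition state, does it go along with the barrier?

Among the four members, in four of the five pairs that differ in both, the lower barrier in electronic energy above the separated molecules at ωB97M-V/def2-TZVP//B3LYP-D3(BJ)/def2-SVP in the gas phase goes with the longer C3-C2 distance at the transition state, in the other one with the shorter; in one further pair the barrier differs though that distance does not.

Next I want bond orders and charges. Bond orders are Wiberg bond orders in the IAO basis and charges are IAO charges, at B3LYP-D3(BJ)/def2-SVP. Where on the path does the saddle point stand? The transition state is early in all four members. I take the forming bonds member by member. On average the two forming bonds stand at 32% of their change in bond order at the transition state of the ethyl member, and on average the two forming bonds stand at 34% of their change in bond order at the transition state of the cyclopropyl member. On average the two forming bonds stand at 30% of their change in bond order at the transition state of the (methoxycarbonyl)methyl member, and on average the two forming bonds stand at 30% of their change in bond order at the transition state of the phenyl member.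

Now the two bonds of a pair against each other. For two members I can state the balance outright: C3-C2 and O7-C8 are about equally far along at the transition state of the ethyl member, and C3-C2 and O7-C8 are about equally far along at the transition state of the (methoxycarbonyl)methyl member. How evenly do the bonds change across the series? The calculation assigns a synchronicity of 0.94 at the transition state of the ethyl member and a synchronicity of 0.91 at the transition state of the cyclopropyl member. Beside those stand a synchronicity of 0.94 at the transition state of the (methoxycarbonyl)methyl member and a synchronicity of 0.91 at the transition state of the phenyl member.

Then I look at the two ends of the nitrone, C3 and O7, one member at a time. I begin with -0.19 e on C3 at the transition state of the ethyl member and -0.43 e on O7. Then come -0.19 e on C3 at the transition state of the cyclopropyl member and -0.43 e on O7. Beside them stand -0.20 e on C3 at the transition state of the (methoxycarbonyl)methyl member and -0.42 e on O7. The remaining pair is -0.19 e on C3 at the transition state of the phenyl member and -0.43 e on O7.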